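Read the groups off the drawing first: `N#CC[N:6]=[N+:5]=[N-:9].N#C[CH:4]=[CH2:2]>>N#CC[N:6]1[N:5]=[N:9][C@@H:4](C#N)[CH2:2]1`. The azide carries a cyanomethyl group on N6; N5 is its middle nitrogen, and N9 is its terminal nitrogen, with no group attached. The alkene carries a cyano group on C4, while C2 is a plain methylene end. Between the two sides of the arrow, N6-C2 and N9-C4 are new bonds. C2-C4 drops to a single bond, and N6-N5 drops to a single bond. The product holds a ring of five atoms, N6, N5, N9, C4 and C2, with the cyano group still on C4 and the cyanomethyl group still on N6. As drawn, from left to right, this step is a 1,3-dipolar cycloaddition of an azide to an alkene.

One saddle point separates these two sides, yet how many numbers may stand for its height? How high is it, and what becomes of that height as the kind of energy changes? Where does the step end?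

Every height needs its terms: barriers are counted from the separated molecules; unless something else is named they are given in electronic energy, in the gas phase, at ωB97M-V/def2-TZVP//B3LYP-D3(BJ)/def2-SVP. On those terms, the calculation finds a barrier of 17.6 kcal/mol in electronic energy above the separated molecules at ωB97M-V/def2-TZVP//B3LYP-D3(BJ)/def2-SVP in the gas phase.

A careful reader asks next what the first correction does to that figure. The step then carries a barrier of 18.9 kcal/mol in electronic energy with zero-point energy above the separated molecules at ωB97M-V/def2-TZVP//B3LYP-D3(BJ)/def2-SVP in the gas phase. As a shift, going from electronic energy to electronic energy with zero-point energy at B3LYP-D3(BJ)/def2-SVP in the gas phase raises the barrier, counted from the separated molecules, by 1.3 kcal/mol.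

And enthalpy? Here the saddle point stands at a barrier of 18.2 kcal/mol in enthalpy above the separated molecules at ωB97M-V/def2-TZVP//B3LYP-D3(BJ)/def2-SVP in the gas phase. Seen as a shift, going from electronic energy to enthalpy at B3LYP-D3(BJ)/def2-SVP in the gas phase moves the barrier, counted from the separated molecules, by 0.6 kcal/mol, which counts as about the same.

Free energy is the question that remains open. The computed value is a barrier of 31.1 kcal/mol in free energy (harmonic, 1 atm) above the separated molecules at ωB97M-V/def2-TZVP//B3LYP-D3(BJ)/def2-SVP in the gas phase. Measured against the starting figure, going from electronic energy to free energy (harmonic, 1 atm) at B3LYP-D3(BJ)/def2-SVP in the gas phase raises the barrier, counted from the separated molecules, by 13.6 kcal/mol.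

Does the treatment of the low modes alter that answer? With them handled after Grimme, the step shows a barrier of 31.7 kcal/mol in free energy (low modes after Grimme, 1 atm) above the separated molecules at ωB97M-V/def2-TZVP//B3LYP-D3(BJ)/def2-SVP in the gas phase. The matching shift reads like this: going from electronic energy to free energy (low modes after Grimme, 1 atm) at B3LYP-D3(BJ)/def2-SVP in the gas phase raises the barrier, counted from the separated molecules, by 14.1 kcal/mol.

One choice remains open, the standard state. The standard state of a free energy for dissolved molecules is the reference concentration at which every species is taken, and it replaces the reference pressure of a gas. On that reference, the step has a barrier of 29.2 kcal/mol in free energy (harmonic, 1 M) above the separated molecules at ωB97M-V/def2-TZVP//B3LYP-D3(BJ)/def2-SVP in the gas phase. For this choice, going from electronic energy to free energy (harmonic, 1 M) at B3LYP-D3(BJ)/def2-SVP in the gas phase raises the barrier, counted from the separated molecules, by 11.7 kcal/mol. Grimme's treatment of the low modes on the same reference brings a barrier of 29.8 kcal/mol in free energy (low modes after Grimme, 1 M) above the separated molecules at ωB97M-V/def2-TZVP//B3LYP-D3(BJ)/def2-SVP in the gas phase. Its shift is plain too: going from electronic energy to free energy (low modes after Grimme, 1 M) at B3LYP-D3(BJ)/def2-SVP in the gas phase raises the barrier, counted from the separated molecules, by 12.3 kcal/mol.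

Where does the step lead?

The ring product has a reaction energy in electronic energy between the minima at the two ends of the path at B3LYP-D3(BJ)/def2-SVP in the gas phase that comes to -19.6 kcal/mol.

The step has a reaction energy in electronic energy between the minima at the two ends of the path at ωB97M-V/def2-TZVP//B3LYP-D3(BJ)/def2-SVP in the gas phase that comes to -24.2 kcal/mol.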